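`CO[C:3]([C:8](C)=[CH2:2])=[CH2:5].FC(F)C[CH:6]=[O:4]`

Take six atoms in a ring: C5, C3, C8, C2, O4 and C6. That is the ring the reacting atoms form at the exo saddle point of this step, `CO[C:3]([C:8](C)=[CH2:2])=[CH2:5].FC(F)C[CH:6]=[O:4]>>CO[C:3]1=[C:8](C)[CH2:2][O:4][C@H:6](CC(F)F)[CH2:5]1`. Where do those atoms come from? Read the left side. The diene `[CH2:2]=[C:8](C)[C:3](=[CH2:5])OC` runs from C5 through C3 and C8 to C2, with the methoxy group on C3 and a methyl group on C8. The aldehyde `[O:4]=[CH:6]CC(F)F` supplies C6 and O4, and C6 carries the difluoroethyl chain. What has to change on the way to `CO[C:3]1=[C:8](C)[CH2:2][O:4][C@H:6](CC(F)F)[CH2:5]1`? C5-C6 forms, and C2-O4 forms. In the drawn product, C3-C8 rises to a double bond. C5-C3, C8-C2 and C6-O4 each drop to a single bond. The step drawn here, read from left to right, is a hetero-Diels-Alder reaction of a diene with a heterodienophile.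

Now to the calculation. The saddle point and the minima on both sides were optimised at B3LYP-D3(BJ)/def2-SVP, and each other level you meet here is a single point on those geometries. That leaves two open questions for you. How high is the barrier at each level? And how far do the numbers differ from one level to the next?

The setting, unless another is named: electronic energy, B3LYP-D3(BJ)/def2-SVP, the gas phase, with a barrier measured from the separated molecules. Start with the level of the geometry: the saddle point stands at a barrier that comes to 14.5 kcal/mol in electronic energy above the separated molecules at B3LYP-D3(BJ)/def2-SVP in the gas phase. What does the next single point give? You read off a barrier that comes to 21.7 kcal/mol in electronic energy above the separated molecules at B3LYP/def2-SVP//B3LYP-D3(BJ)/def2-SVP in the gas phase. And with a new functional and a new basis set? This last single point gives a barrier that comes to 21.7 kcal/mol in electronic energy above the separated molecules at ωB97M-V/def2-TZVP//B3LYP-D3(BJ)/def2-SVP in the gas phase.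

Now look at the far end of the path, where the product holds a six-membered ring. Taking the levels in the same order, the step begins with a reaction energy that comes to -27.9 kcal/mol in electronic energy between the separate, relaxed molecules of the two sides at B3LYP-D3(BJ)/def2-SVP in the gas phase. The next entry is a reaction energy that comes to -22.2 kcal/mol in electronic energy between the separate, relaxed molecules of the two sides at B3LYP/def2-SVP//B3LYP-D3(BJ)/def2-SVP in the gas phase. The third is a reaction energy that comes to -27.6 kcal/mol in electronic energy between the separate, relaxed molecules of the two sides at ωB97M-V/def2-TZVP//B3LYP-D3(BJ)/def2-SVP in the gas phase.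

Back to the barrier, and now set each single point against the level of the geometry. Here is the shift for the first of them: going from B3LYP-D3(BJ)/def2-SVP to B3LYP/def2-SVP//B3LYP-D3(BJ)/def2-SVP, in electronic energy in the gas phase, raises the barrier, counted from the separated molecules, by 7.2 kcal/mol. And for the second, going from B3LYP-D3(BJ)/def2-SVP to ωB97M-V/def2-TZVP//B3LYP-D3(BJ)/def2-SVP, in electronic energy in the gas phase, raises the barrier, counted from the separated molecules, by 7.2 kcal/mol.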